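`c1ccc(C[C@H:9]([CH:2]=[CH2:7])[S:1][C:6]#[N:5])cc1`

Look at the carbon that carries the sulfur before you do anything else. C9 bears a benzyl group, a vinyl group made of C2 and C7, and S1, so it is a secondary allylic carbon. S1 in turn carries the cyano group, with C6 bonded to S1 and N5 at the far end. C7, at the tip of the vinyl group, is a plain methylene end. Now you can read the whole step as drawn: `c1ccc(C[C@H:9]([CH:2]=[CH2:7])[S:1][C:6]#[N:5])cc1>>c1ccc(C/[CH:9]=[CH:2]/[CH2:7][N:5]=[C:6]=[S:1])cc1`.

As drawn, from left to right, this step is a [3,3]-sigmatropic rearrangement of an allylic cyanate or thiocyanate to an isocyanate or isothiocyanate.

What must change? From the two drawings you can see that S1-C9 breaks and N5-C7 forms. C2-C7 drops to a single bond, N5-C6 drops from a triple to a double bond, and C9-C2 and S1-C6 each rise to a double bond.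

What would you guess from these structures alone? The forecaster reasoned that S1-C9 should break easily at a secondary allylic carbon. It reasoned that the allyl system should stabilise positive character developing at C9, and that the thiocyanate fragment would carry the negative character. The forecaster expected S1-C9 to change before N5-C7, within one smooth stage through a single transition state. The forecaster thought that the substitution at C9 should lower the barrier of the parent allyl thiocyanate. The forecaster judged that the transition state would be central, since the forming bond would have to be engaged for the six-membered array to hold together.

Now let us walk the path. Unless something else is named, an energy here is an electronic energy at B3LYP-D3(BJ)/def2-SVP in the gas phase and a barrier is counted from the minimum at the reactant end of the path. The charges are IAO charges and the bond orders are of Wiberg's kind, in the IAO basis.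

Keep your eye on two bonds, N5-C7 and S1-C9. 2% of the way along the stretch of the path in which the bonds change, the electronic energy at B3LYP-D3(BJ)/def2-SVP in the gas phase lies 4.9 kcal/mol above the minimum at the reactant end of the path; N5-C7 measures 2.83 Å (bond order 0.02), S1-C9 measures 2.02 Å (0.81).

Where does the transition state lie? The transition state is reached at 50% of the stretch of the path in which the bonds change.

How high is that pass? The calculation gives a 24.7 kcal/mol barrier in electronic energy above the minimum at the reactant end of the path at ωB97M-V/def2-TZVP//B3LYP-D3(BJ)/def2-SVP in the gas phase. The path's own profile carries a 15.9 kcal/mol barrier in electronic energy above the minimum at the reactant end of the path at B3LYP-D3(BJ)/def2-SVP in the gas phase. The blind forecast of 26.0 kcal/mol for the barrier in electronic energy above the minimum at the reactant end of the path at B3LYP-D3(BJ)/def2-SVP in the gas phase proved 10.1 kcal/mol too high.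

How far have the bond changes come at the saddle point? The blind forecast that the transition state would be central holds: judged by how far the bond changes have come at the transition state, 48% on average (under 40% early, over 60% late), the transition state is central; the per cent of the stretch says where it lies on the way, which is another measure.

Do S1-C9 and N5-C7 change together or one after the other? The blind forecast that S1-C9 would change before N5-C7 along the path holds: along the path S1-C9 changes before N5-C7.

You can put figures on that sequence. S1-C9 is half changed at 37% of the stretch of the path in which the bonds change, and N5-C7 is half changed at 62% of that stretch.

How many stages does the path have? The blind forecast that the path would run in one stage holds: the path runs in one stage.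

Return now to N5-C7 and S1-C9 once more. 77% of the way along the stretch of the path in which the bonds change, the electronic energy at B3LYP-D3(BJ)/def2-SVP in the gas phase lies 6.9 kcal/mol above the minimum at the reactant end of the path; N5-C7 measures 1.65 Å (bond order 0.77), S1-C9 measures 2.83 Å (0.07).

The path goes on beyond the point at 77% of that stretch: the energy there is still 19.9 kcal/mol above the minimum at the product end of the path. The step as a whole shows a -13.0 kcal/mol reaction energy in electronic energy between the minima at the two ends of the path at B3LYP-D3(BJ)/def2-SVP in the gas phase. This step's reaction energy is better taken from ωB97M-V/def2-TZVP, which on the same geometries gives -4.7 kcal/mol.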